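The step is drawn as `CC(C)(C)[C:2]1=[CH:3][C@@H:7](C)[C:1](=[O:9])[CH2:5]1>>CC(C)(C)[C:2](/[CH:3]=[CH:7]/C)=[CH2:5].[C-:1]#[O+:9]`. On the left, the carbonyl carbon C1 has two ring neighbours: C7, which bears a methyl group and one hydrogen, and C5, a methylene group. Further round the ring, C2 carries a tert-butyl group and C3 carries one hydrogen. The step drawn here, read from left to right, is a cheletropic loss of carbon monoxide from a cyclic ketone to a diene. The reactant `C[C@@H:7]1[CH:3]=[C:2](C(C)(C)C)[CH2:5][C:1]1=[O:9]` is a ketone with a five-membered ring that contains one carbon-carbon double bond, and C7 is drawn as a stereocentre. On the right stand two separate molecules: the open-chain diene `[CH2:5]=[C:2](/[CH:3]=[CH:7]/C)C(C)(C)C` and carbon monoxide `[C-:1]#[O+:9]`. C7-C1 breaks and C5-C1 breaks, and C1 and O9 are the two atoms of carbon monoxide. The carbon-oxygen bond C1-O9, double in the ketone, is triple in carbon monoxide, which carries a formal negative charge on C1 and a formal positive charge on O9. C3-C7 rises to a double bond, drawn trans in the diene, and C2-C5 rises to a double bond with a methylene end at C5. C3-C2 drops to a single bond, which links the two double bonds of the diene. No bond in the diene joins atoms that were unbonded in the ketone. By reaction energy is meant the difference between the separate, relaxed molecules of the two sides; electronic energies in the gas phase are used throughout; the two levels differ in how the energy is computed, not in the structures: the geometries are those of B3LYP-D3(BJ)/def2-SVP. This step's reaction energy is 28.4 kcal/mol at B3LYP/def2-SVP and 32.3 kcal/mol at B3LYP-D3(BJ)/def2-SVP: a shift of +3.9 kcal/mol. Within the class, over 454 counted steps, the shift has a median of +3.7 kcal/mol, eight of ten from +2.7 kcal/mol to +4.2 kcal/mol; among those counted, this step lies inside that span. For a further step in this class, the estimate of the reaction energy at B3LYP-D3(BJ)/def2-SVP is the value at B3LYP/def2-SVP plus 3.7 kcal/mol, usually to within 1.0 kcal/mol, that span's farthest reach from its median; that margin is on the change of level alone. On this step: 28.4 kcal/mol plus 3.7 kcal/mol gives 32.1 kcal/mol; the value computed at B3LYP-D3(BJ)/def2-SVP is 32.3 kcal/mol, 0.2 kcal/mol away, inside the margin.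

How often such an estimate holds was counted on some computed cases of the class; for further cases it may hold less often.

This step's reaction energy is better taken from ωB97M-V/def2-TZVP, which on the same geometries gives +27.2 kcal/mol.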